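`O=[N+]([O-])c1cccc([C:1]#[N+:4][O-:8])c1.C[C:3]#[CH:9]`

The ring to keep in view: at the saddle point five reacting atoms stand in a ring, C1, N4, O8, C9 and C3 in that sequence around it, and the step as drawn is `O=[N+]([O-])c1cccc([C:1]#[N+:4][O-:8])c1.C[C:3]#[CH:9]>>C[c:3]1[c:1](-c2cccc([N+](=O)[O-])c2)[n:4][o:8][cH:9]1`. The step drawn here, read from left to right, is a 1,3-dipolar cycloaddition of a nitrile oxide to an alkyne.

Left side, one molecule at a time. The nitrile oxide is `O=[N+]([O-])c1cccc([C:1]#[N+:4][O-:8])c1`: a chain of three atoms, C1, N4 and O8, with C1-N4 drawn as a triple bond and N4-O8 drawn as a single bond. The formal charges in that chain are plus on N4 and minus on O8, and C1 carries none. C1 bears a benzene ring, joined through one ring carbon. That ring has a nitro group meta to the point of attachment, so the nitro group sits on the ring carbon two bonds away from the carbon that bears C1. It stands on no reacting atom.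

The partner is propyne, `C[C:3]#[CH:9]`. Its triple bond is C3-C9, and the two ends differ: C3 bears a methyl group, and C9 is the terminal carbon and bears one hydrogen. Neither carbon carries a formal charge.

Now the bonds. Two bonds form: C1-C3 joins the carbon of the nitrile oxide to the methyl-bearing alkyne carbon, and O8-C9 joins the oxygen to the hydrogen-bearing alkyne carbon. The drawing has no bond that breaks outright. In a Kekulé drawing of the product, C1-N4 drops to a double bond, and C3-C9 drops to a double bond as well. N4-O8 is drawn as a single bond on both sides. The formal charges on N4 and O8 are gone on the right.

The product is `C[c:3]1[c:1](-c2cccc([N+](=O)[O-])c2)[n:4][o:8][cH:9]1`, an isoxazole. Walking around its ring: O8 is bonded to N4 and C9, N4 to C1, C1 to C3, and C3 to C9. C1 keeps the nitro-bearing benzene ring, C3 keeps the methyl group, and C9 keeps its hydrogen, so the methyl group and the benzene ring end up on neighbouring ring atoms. The nitro group and the benzene ring are drawn alike on both sides.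

Counted from the complex of the two partners, the energies are electronic, at B3LYP-D3(BJ)/def2-SVP in the gas phase; how far a bond has come is measured by the share made of its change in Wiberg bond order from end to end of the path. This step's barrier is 20.3 kcal/mol and its reaction energy -72.6 kcal/mol. The saddle point in numbers: C1-C3 2.27 Å (bond order 0.26) and O8-C9 2.27 Å (bond order 0.22). There the two forming bonds have come 20% of their way on the mean; in its class, 158 steps computed alike, the median is 18% and eight of ten lie between 16% and 20%: this step lies at the upper edge of that span, within a point of its end. Of these steps the half with a reaction energy of -76.0 kcal/mol or under has its saddle points at a median of 17%, the other half at 19%: in this class the bonds have come less far at the saddle points of the more downhill steps; this step is of the less downhill half. Beside two other classes computed alike, from the most downhill on, each with its median reaction energy and the median of how far the bonds have come at its saddle points: this step's class, 158 steps: -76.0 kcal/mol, 18%; an electrocyclic ring opening of a cyclobutene, 210 steps: -9.5 kcal/mol, 45%; a 1,2-shift of silicon from carbon to oxygen in an acylsilane, 56 steps: +31.7 kcal/mol, 53%. Within 2 points of the median of this step's class: there lie eight of ten or more of its steps, and so much a next step of the class has to allow for; less far the more downhill that next step is.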